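Notes to self on the ring opening of `O[C@H]1C[O:3][CH:1]=[N:2][CH2:9]1` to `O[C@@H](C[OH:3])[CH:9]=[N+:2]=[CH-:1]`. Start with what the drawing shows. The reactant is a six-membered ring. O3 is a ring oxygen, bonded on one side to C1 and on the other to a ring methylene. C1 carries one hydrogen and is double bonded to N2. N2 is single bonded to C9, a ring methylene that holds H9. The carbon next to C9 bears the hydroxyl group and is the stereocentre; it also joins the methylene that hangs on O3. In the product the ring is gone: O3 has become a second hydroxyl group, and C9, N2 and C1 stand in a cumulated chain with a formal plus on N2 and a formal minus on C1.

The bookkeeping: O3-H9 forms, O3-C1 breaks, C9-H9 breaks, and N2-C9 rises to a double bond. The reacting atoms H9, C9, N2, C1 and O3 make a ring of five atoms at the transition state.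

What would one guess from the structures alone? The forecaster reasoned that the charge-separated open chain should be costly to make from a neutral ring in the gas phase. It reasoned that the hydroxyl groups on the side chain would give the dipole no help. The forecaster thought that the hydrogen on C9 would move only once the carbon-oxygen bond had stretched, so it expected O3-C1 to go before O3-H9. The forecaster pictured the growing negative character on O3 pulling H9 across in the same continuous motion, so no intermediate was expected. The forecaster argued that a costly product should put the transition state close to the product side. It expected the tight transfer loop to add to the barrier on top of that cost.

Conventions before any number: barriers are counted from the minimum at the reactant end of the path; unless something else is named they are given in electronic energy, in the gas phase, at B3LYP-D3(BJ)/def2-SVP. Also, by bond order is meant the Wiberg bond order in the IAO basis, by charge the IAO charge.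

Now along the path. At the start of the stretch the thing to check is how close H9 already stands to O3 and what the ring bond looks like: 1% into the stretch of the path in which the bonds change, the electronic energy at B3LYP-D3(BJ)/def2-SVP in the gas phase stands at 28.1 kcal/mol above the minimum at the reactant end of the path; O3-H9 is 1.85 Å long (bond order 0.05), O3-C1 is 1.41 Å long (1.01), C9-H9 is 1.13 Å long (0.87).

Next question: where is the top? The calculation says that the transition state comes at 27% of the stretch of the path in which the bonds change. What do the three bonds look like right there? Here, 26% into the stretch of the path in which the bonds change, the electronic energy at B3LYP-D3(BJ)/def2-SVP in the gas phase stands at 81.7 kcal/mol above the minimum at the reactant end of the path; O3-H9 is 1.09 Å long (bond order 0.61), O3-C1 is 1.47 Å long (0.84), C9-H9 is 1.86 Å long (0.24). The climb comes out as a barrier of 81.7 kcal/mol in electronic energy above the minimum at the reactant end of the path at B3LYP-D3(BJ)/def2-SVP in the gas phase. Beside it stands a barrier of 82.4 kcal/mol in electronic energy above the minimum at the reactant end of the path at ωB97M-V/def2-TZVP//B3LYP-D3(BJ)/def2-SVP in the gas phase. On the height: the blind forecast of 60.0 kcal/mol for the barrier in electronic energy above the minimum at the reactant end of the path at B3LYP-D3(BJ)/def2-SVP in the gas phase came out 21.7 kcal/mol too low.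

Which of the bonds carries the motion at the top? According to the calculation, at the transition state, O3-H9 is further along than O3-C1, and C9-H9 is further along than O3-C1 at the transition state. On the position of the top: the blind forecast that the transition state would be late does not hold: judged by how far the bond changes have come, the transition state is central.

For the sequence over the whole stretch I look at the midpoints of change. The calculation finds that C9-H9 reaches half of its change at 18% of the stretch of the path in which the bonds change, and O3-H9 reaches half of its change at 19% of that stretch. For the two bonds to hydrogen, along the path C9-H9 and O3-H9 change together. The ring bond is a separate matter: O3-C1 reaches half of its change at 65% of the stretch of the path in which the bonds change. On the sequence: the blind forecast that O3-C1 would change before O3-H9 along the path does not hold: along the path O3-H9 changes before O3-C1.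

Is there any stop on the way? On the shape of the path: the forecast that the path would run in one stage holds: the path has a single stage.

What remains is the far end of the stretch, where the thing to check is the distance between O3 and C1 and the energy that the open chain keeps: 100% into the stretch of the path in which the bonds change, the electronic energy at B3LYP-D3(BJ)/def2-SVP in the gas phase stands at 65.7 kcal/mol above the minimum at the reactant end of the path; O3-H9 is 0.97 Å long (bond order 0.86), O3-C1 is 2.14 Å long (0.16), C9-H9 is 2.88 Å long (0.00).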